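The reactant `[CH2:9]=[C:3](/[CH:4]=[CH:8]\[CH3:5])C1CC1` is a conjugated diene. C3 bears a cyclopropyl group and is joined by a double bond to the terminal methylene carbon C9. C3 is also joined by a single bond to C4. C4 is joined by a double bond to C8, and C8 carries the methyl carbon C5, from which H5 departs. In the product `[CH2:5]=[CH:8]/[CH:4]=[C:3](\[CH3:9])C1CC1` the hydrogen sits on C9, which has become a methyl group on C3, and C5 has become a terminal methylene group. The bond H5-C5 breaks and the bond H5-C9 forms. The carbon skeleton adjusts in the same step: C3-C9 drops to a single bond, C4-C3 rises to a double bond, C8-C4 drops to a single bond, and C5-C8 rises to a double bond. The cyclopropyl ring takes no part in these changes as drawn.

From the structures alone the forecaster reasoned that the migrating hydrogen and the carbon chain would form a cyclic array, so the shift should pass through a single transition state. In it the bond to C5 was expected to be partly broken while the bond to C9 would be partly made. The forecaster argued that the hydrogen would travel between two carbons of nearly equal character, so neither bond should run in front of the other and the transition state should be central. The forecaster thought that hydrogen shifts of this kind would have an intrinsically demanding climb, since the hydrogen would have to bridge two carbons within the cyclic array. The alkyl and cyclopropyl groups were expected to ease the climb only slightly.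

Two conventions are needed to follow the path. On energies, barriers are counted from the minimum at the reactant end of the path; unless something else is named they are given in electronic energy, in the gas phase, at B3LYP-D3(BJ)/def2-SVP. On bonding, by bond order is meant the Wiberg bond order in the IAO basis.

What to look at along the path is the position of H5 between its two carbon partners. The place where the energy peaks comes into view as follows: 50% into the stretch of the path in which the bonds change, the electronic energy at B3LYP-D3(BJ)/def2-SVP in the gas phase stands at 32.3 kcal/mol above the minimum at the reactant end of the path; H5-C9 is 1.44 Å long (bond order 0.46), H5-C5 is 1.43 Å long (0.47). This point carries the climb of the reaction, and the calculation gives a barrier of 32.3 kcal/mol in electronic energy above the minimum at the reactant end of the path at B3LYP-D3(BJ)/def2-SVP in the gas phase. A single-point energy on the same geometries yields a barrier of 36.8 kcal/mol in electronic energy above the minimum at the reactant end of the path at ωB97M-V/def2-TZVP//B3LYP-D3(BJ)/def2-SVP in the gas phase. As for the height, the blind forecast of 33.0 kcal/mol for the barrier in electronic energy above the minimum at the reactant end of the path at B3LYP-D3(BJ)/def2-SVP in the gas phase was 0.7 kcal/mol too high, which counts as a hit. Concerning the location of the saddle point, the blind forecast that the transition state would be central holds: judged by how far the bond changes have come, the transition state is central.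

Beyond the saddle point the thing to watch is the distance of H5 from its old partner C5, and the state of its bond to C9. Close to the product end of the stretch, 96% into the stretch of the path in which the bonds change, the electronic energy at B3LYP-D3(BJ)/def2-SVP in the gas phase stands at 12.9 kcal/mol above the minimum at the reactant end of the path; H5-C9 is 1.11 Å long (bond order 0.89), H5-C5 is 2.01 Å long (0.05).

Two questions on the course of the path remain. Now the sequence of the two bonds to hydrogen. The blind forecast that the two bonds would change together along the path holds: along the path H5-C5 and H5-C9 change together. On the shape of the whole path, the forecast that the path would run in one stage holds: along the path the bonds change in one stage.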